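Which bonds have to change in `c1c(ccc(c1)F)Cn1c(CCCC)n[c:2](c1-c1[nH]c2c(n1)cccc2)[Cl:3].C[NH:8]C>>CCCCc1n[c:2]([NH+:8](C)C)c(n1Cc1ccc(cc1)F)-c1[nH]c2ccccc2n1.[Cl-:3]`? C2-N8 forms and C2-Cl3 breaks, and no other bond changes. The drawing shows an attack by a neutral amine at a heteroaryl carbon that bears chlorine. In the product N8 carries C2, two methyl groups and its hydrogen, with a positive formal charge, and Cl3 stands alone as a chloride anion. The substrate and the dimethylamine are both neutral as drawn, so the two charges on the right side are new.

One saddle point lies between the two sides, but what does "the barrier" of that saddle point mean? Which kind of energy is quoted? From which zero is it counted? How far apart do the answers lie? A sceptic wants those questions settled before trusting a figure.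

The convention comes before any number: energies are gas-phase electronic energy, measured from the separate molecules, where nothing else is named. Both geometries and energies are those of OrbMol v2, a neural network potential. This step carries a barrier that comes to 26.8 kcal/mol above the isolated molecules, in electronic energy. The path was traced from one initial conformer.

What has to be known next is what a change in the kind of energy does to that figure. The calculation offers one further kind, free energy. The treatment of low modes after Grimme places each vibration's entropy between that of a harmonic oscillator and that of a free rotor, closer to the rotor the softer the vibration, while zero-point energy and enthalpy stay harmonic. The barrier from the separate molecules grows by 13.4 kcal/mol once free energy (low modes after Grimme, 1 atm and 298 K) is used instead of electronic energy. The same saddle point then shows a barrier that comes to 40.2 kcal/mol above the isolated molecules, in free energy.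

Now the zero. From where is the barrier counted? The two molecules apart are one candidate; the pair lying together in a minimum of its own is the other. The electronic barrier is 9.6 kcal/mol higher from the complex of both partners than from the isolated molecules. That second zero gives a barrier that comes to 36.4 kcal/mol above the complex of the two partners, in electronic energy. And what does free energy show from there? The calculation reports a barrier that comes to 36.9 kcal/mol above the complex of both partners, in free energy.

Where does the step lead? This step shows a reaction energy of -16.8 kcal/mol between the two end minima, where the products stay together as an ion pair (counted from the reactants' complex, not from the separated molecules), in electronic energy. The potential imitates ωB97M-V with def2-TZVPD. One shift fitted to DFT on related steps lowered the energy of the saddle point by three tenths of a kcal/mol.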